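`F/[CH:9]=[CH:6]/[CH:7]=[CH2:1].CC[C:8](C=O)=[CH2:2]`

Six atoms make up the ring in which the bonds change: C1, C7, C6 and C9 of the diene `F/[CH:9]=[CH:6]/[CH:7]=[CH2:1]`, and C2 and C8 of the dienophile `CC[C:8](C=O)=[CH2:2]`. C9 carries the fluorine. C8 carries the ethyl and the formyl group, and C2 is a methylene end, as is C1. What has to be known at the outset is how these ends can meet, and the structures allow two pairings.

In the ortho pairing, drawn in `F/[CH:9]=[CH:6]/[CH:7]=[CH2:1].CC[C:8](C=O)=[CH2:2]>>CC[C@@:8]1(C=O)[C@H:9](F)[CH:6]=[CH:7][CH2:1][CH2:2]1`, C1-C2 and C9-C8 form. On the endo ortho path the product is `CC[C@:8]1(C=O)[CH2:2][CH2:1][CH:7]=[CH:6][C@H:9]1F`. In the meta pairing, C1-C8 and C9-C2 form. On the endo meta path the product is `CC[C@:8]1(C=O)[CH2:1][CH:7]=[CH:6][C@@H:9](F)[CH2:2]1`. Whichever pairing is taken, C7-C6 rises to a double bond, while C1-C7, C6-C9 and C2-C8 each drop to a single bond. Each pairing goes by two names, endo and exo, with the formyl group as the reference: on an endo path it points towards the diene's two inner carbons, on an exo path away from them. That makes four paths from one pair of molecules.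

One definition comes in here: by bond order is meant the Wiberg bond order in the IAO basis, by charge the IAO charge, at B3LYP-D3(BJ)/def2-SVP. Three things stay open. How far has each new bond come at each transition state? How high is each barrier? Can the four barriers be told apart at all?

Take the endo ortho path. How far have its new bonds come? C1-C2 has covered 46% of the way to its product bond order at the transition state of the endo ortho path, and C9-C8 has covered 18% of the way to its product bond order. For the heights, one convention applies: what follows is electronic energy at ωB97M-V/def2-TZVP on geometries from B3LYP-D3(BJ)/def2-SVP in the gas phase, with each barrier counted from the separated molecules, wherever nothing else is named. This path has a barrier of 18.5 kcal/mol in electronic energy above the separated molecules at ωB97M-V/def2-TZVP//B3LYP-D3(BJ)/def2-SVP in the gas phase on the endo ortho path.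

On the exo meta path the new bonds are C1-C8 and C9-C2. How far have they come? C1-C8 has covered 24% of the way to its product bond order at the transition state of the exo meta path, and C9-C2 has covered 44% of the way to its product bond order. The calculation assigns this path a barrier of 19.8 kcal/mol in electronic energy above the separated molecules at ωB97M-V/def2-TZVP//B3LYP-D3(BJ)/def2-SVP in the gas phase on the exo meta path.

The endo meta path has the same pair of new bonds, and it needs its own check. C1-C8 has covered 23% of the way to its product bond order at the transition state of the endo meta path, and C9-C2 has covered 44% of the way to its product bond order. This path shows a barrier of 19.4 kcal/mol in electronic energy above the separated molecules at ωB97M-V/def2-TZVP//B3LYP-D3(BJ)/def2-SVP in the gas phase on the endo meta path.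

The exo ortho path remains. C1-C2 has covered 46% of the way to its product bond order at the transition state of the exo ortho path, and C9-C8 has covered 20% of the way to its product bond order. Its barrier comes to a barrier of 19.0 kcal/mol in electronic energy above the separated molecules at ωB97M-V/def2-TZVP//B3LYP-D3(BJ)/def2-SVP in the gas phase on the exo ortho path.

Can the two ortho paths be separated? The barrier in electronic energy above the separated molecules at ωB97M-V/def2-TZVP//B3LYP-D3(BJ)/def2-SVP in the gas phase of the exo ortho path and that of the endo ortho path lie 0.5 kcal/mol apart, which counts as about the same. For these two, the endo ortho path and the exo ortho path lie too close to name a winner. And the meta paths, set beside the endo ortho path? The barrier in electronic energy above the separated molecules at ωB97M-V/def2-TZVP//B3LYP-D3(BJ)/def2-SVP in the gas phase of the endo meta path and that of the endo ortho path lie 0.9 kcal/mol apart, which counts as about the same. From the endo ortho path to the exo meta path the barrier in electronic energy above the separated molecules at ωB97M-V/def2-TZVP//B3LYP-D3(BJ)/def2-SVP in the gas phase goes up by 1.3 kcal/mol, from 18.5 kcal/mol to 19.8 kcal/mol. The series as a whole shows a range of 1.3 kcal/mol between the lowest and the highest value of the barrier in electronic energy above the separated molecules at ωB97M-V/def2-TZVP//B3LYP-D3(BJ)/def2-SVP in the gas phase in the series. Two further pairs deserve a look. The barrier in electronic energy above the separated molecules at ωB97M-V/def2-TZVP//B3LYP-D3(BJ)/def2-SVP in the gas phase on the endo meta path, 19.4 kcal/mol, and that on the exo meta path, 19.8 kcal/mol, are about the same. The barrier in electronic energy above the separated molecules at ωB97M-V/def2-TZVP//B3LYP-D3(BJ)/def2-SVP in the gas phase on the exo meta path, 19.8 kcal/mol, and that on the exo ortho path, 19.0 kcal/mol, are about the same.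

What about the transition states themselves: where do they stand along the path? The transition state is early in all four paths. Which new bond has come further in each? C1-C2 is further along than C9-C8 at the transition state of the endo ortho path, and at the transition state of the exo ortho path, C9-C8 is less advanced than C1-C2. At the transition state of the endo meta path, C1-C8 is less advanced than C9-C2, and at the transition state of the exo meta path, C1-C8 is less advanced than C9-C2.

A sceptic also asks for a second look at the two ortho barriers. The calculation has a barrier of 11.0 kcal/mol in electronic energy above the separated molecules at B3LYP-D3(BJ)/def2-SVP in the gas phase on the endo ortho path. Beside it stands a barrier of 11.1 kcal/mol in electronic energy above the separated molecules at B3LYP-D3(BJ)/def2-SVP in the gas phase on the exo ortho path.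

What remains is the energy of the products. In rising order of the reaction energy in electronic energy between the separate, relaxed molecules of the two sides at ωB97M-V/def2-TZVP//B3LYP-D3(BJ)/def2-SVP in the gas phase: the exo meta path, -44.2 kcal/mol, and the exo ortho path, -44.1 kcal/mol, and the endo meta path, -43.8 kcal/mol, and the endo ortho path, -43.6 kcal/mol, about the same.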